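`C=C/C=C/[c:9]1o[cH:2][cH:5][cH:6]1.N#C/[CH:8]=[CH:7]/C#N`

Let us start with the bonds. C9-C8 forms and C2-C7 forms; these are the two new bonds that join the partners. Look at the two molecules, `C=C/C=C/[c:9]1o[cH:2][cH:5][cH:6]1` and `N#C/[CH:8]=[CH:7]/C#N`. C9 and C2 are the ring carbons next to the oxygen of the furan, and C9 also carries the butadienyl chain. C8 and C7 are the two alkene carbons of the dinitrile, each bearing a cyano group. What happens to the rest of the drawn framework? C9-C6 drops to a single bond, C5-C2 drops to a single bond, C8-C7 drops to a single bond, and C6-C5 rises to a double bond. You can read the result in `C=C/C=C/[C@@:9]12O[C@@H:2]([CH:5]=[CH:6]1)[C@@H:7](C#N)[C@@H:8]2C#N`, where the oxygen bridges C9 and C2. At the saddle point the reacting atoms C9, C6, C5, C2, C7 and C8 form a ring of six atoms.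

Now you want an energy, and an energy always belongs to some level. The convention comes once: what follows is electronic energy at B3LYP-D3(BJ)/def2-SVP in the gas phase wherever nothing else is named, with each barrier counted from the separated molecules. The saddle point and the minima on both sides were optimised there, and every other level is a single point on those structures. How high is the climb at the geometry's own level? The calculation finds an 11.2 kcal/mol barrier in electronic energy above the separated molecules at B3LYP-D3(BJ)/def2-SVP in the gas phase. And where does the product lie? The same treatment yields a -1.8 kcal/mol reaction energy in electronic energy between the separate, relaxed molecules of the two sides at B3LYP-D3(BJ)/def2-SVP in the gas phase.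

What does the dispersion term contribute to this barrier? Here at B3LYP-D3(BJ)/def2-SVP, in electronic energy, the D3(BJ) dispersion term lowers the barrier, counted from the separated molecules, by 11.0 kcal/mol. With that term taken away you have a 22.2 kcal/mol barrier in electronic energy above the separated molecules at B3LYP/def2-SVP//B3LYP-D3(BJ)/def2-SVP in the gas phase, and alongside it an 8.1 kcal/mol reaction energy in electronic energy between the separate, relaxed molecules of the two sides at B3LYP/def2-SVP//B3LYP-D3(BJ)/def2-SVP in the gas phase. Keep the plain functional and take the other basis set: the single points come to a 21.0 kcal/mol barrier in electronic energy above the separated molecules at B3LYP/6-31G(d)//B3LYP-D3(BJ)/def2-SVP in the gas phase. As for the shift, in electronic energy in the gas phase, the change from B3LYP-D3(BJ)/def2-SVP to B3LYP/6-31G(d)//B3LYP-D3(BJ)/def2-SVP raises the barrier, counted from the separated molecules, by 9.9 kcal/mol.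

Next, what about the triple-zeta basis set with the dispersion term kept? The answer is a 14.4 kcal/mol barrier in electronic energy above the separated molecules at B3LYP-D3(BJ)/def2-TZVP//B3LYP-D3(BJ)/def2-SVP in the gas phase, and in electronic energy in the gas phase, the change from B3LYP-D3(BJ)/def2-SVP to B3LYP-D3(BJ)/def2-TZVP//B3LYP-D3(BJ)/def2-SVP raises the barrier, counted from the separated molecules, by 3.2 kcal/mol. The product side there shows a 2.0 kcal/mol reaction energy in electronic energy between the separate, relaxed molecules of the two sides at B3LYP-D3(BJ)/def2-TZVP//B3LYP-D3(BJ)/def2-SVP in the gas phase.

Two levels remain, and which numbers do they give? One of them has a 13.4 kcal/mol barrier in electronic energy above the separated molecules at ωB97X-D/def2-SVP//B3LYP-D3(BJ)/def2-SVP in the gas phase, with a -10.3 kcal/mol reaction energy in electronic energy between the separate, relaxed molecules of the two sides at ωB97X-D/def2-SVP//B3LYP-D3(BJ)/def2-SVP in the gas phase. For its shift, in electronic energy in the gas phase, the change from B3LYP-D3(BJ)/def2-SVP to ωB97X-D/def2-SVP//B3LYP-D3(BJ)/def2-SVP raises the barrier, counted from the separated molecules, by 2.2 kcal/mol. The other delivers a 14.4 kcal/mol barrier in electronic energy above the separated molecules at ωB97X-D/6-311+G(d,p)//B3LYP-D3(BJ)/def2-SVP in the gas phase, paired with a -9.4 kcal/mol reaction energy in electronic energy between the separate, relaxed molecules of the two sides at ωB97X-D/6-311+G(d,p)//B3LYP-D3(BJ)/def2-SVP in the gas phase. Against the geometry's own level, in electronic energy in the gas phase, the change from B3LYP-D3(BJ)/def2-SVP to ωB97X-D/6-311+G(d,p)//B3LYP-D3(BJ)/def2-SVP raises the barrier, counted from the separated molecules, by 3.2 kcal/mol.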